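The ring of atoms in which the bonds change has six members at the saddle point, and the step is drawn as `C[CH:1]=[CH2:4].C[C:6](O)([OH:5])[CH3:8]>>C[C:6](O)=[O:5].C[CH:1]([CH3:4])[CH3:8]`. A class here gathers steps in which the same bonds change; in this step a carbon-carbon bond forms, a carbon-hydrogen bond forms, a carbon-carbon bond breaks, a hydrogen-oxygen bond breaks, a carbon-oxygen single bond becomes a double bond and a carbon-carbon double bond becomes a single bond; its fellow members are steps that start from two molecules, from a public data set, recomputed here. For the class it counts which bonds change and which of them share an atom, nothing else in the molecules; no member has more than 10 non-hydrogen atoms.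

For my own later use, the ring at the saddle point runs C1, C4, H5, O5, C6, C8 and back to C1. One partner is propene `[CH2:4]=[CH:1]C`: C1 is the inner alkene carbon, bearing a methyl group and one hydrogen, and C4 is the methylene end. The other partner is the geminal diol of acetone `C[C:6]([CH3:8])(O)[OH:5]`, with two hydroxyl groups and two methyl groups, all four on C6. O5 belongs to one of those hydroxyl groups and H5 is its hydrogen; C8 is the carbon of one of the methyl groups. The H5-O5 bond breaks and C4-H5 forms at the methylene end. The C8-C6 bond breaks and the new bond C1-C8 forms at the inner alkene carbon. C6-O5 rises to a double bond and C1-C4 drops to a single bond. What is new in the products: acetic acid `C[C:6](=[O:5])O` has C6 bearing a methyl group, a hydroxyl group and a doubly bonded O5, and isobutane `C[CH:1]([CH3:4])[CH3:8]` has C1 bearing three methyl groups, C4 and C8 among them, and one hydrogen.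

In this class two molecules meet at the saddle point; its barriers here are measured from the separated molecules, at B3LYP-D3(BJ)/def2-SVP, on that level's own geometries and harmonic frequencies, each gas ideal at 1 atm, 298.15 K. The Gibbs free energy of activation is the electronic barrier plus the changes in zero-point energy and thermal enthalpy, plus the entropy term, which is minus the temperature times the change in entropy. A correction of +7.5 kcal/mol leads from this step's barrier of 72.4 kcal/mol in electronic energy to 79.9 kcal/mol in free energy. Taken alone the entropy term amounts to +11.0 kcal/mol; joining two freely moving molecules into one unit at the saddle point trades translation and rotation for vibration. Among 67 steps of this class the correction runs from +7.6 kcal/mol to +10.8 kcal/mol in four cases of five, with +9.3 kcal/mol as its median; the step told here lies under that range. The rule to carry over: electronic barrier plus 9.3 kcal/mol gives the barrier in free energy, within 1.7 kcal/mol for at least four in five counted steps. Applied here the rule yields 81.7 kcal/mol, the calculation 79.9 kcal/mol; that leaves 1.8 kcal/mol, which is outside the margin. With the geometries unchanged, a better level, ωB97M-V/def2-TZVP, gives this step an electronic barrier of 84.2 kcal/mol.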